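What has to happen to the bonds in `C[Si](C)(C)C/[C:1](=[N:8]\C)[O:6][C:9](C)=O>>C[Si](C)(C)C[C:1]([N:8](C)[C:9](C)=O)=[O:6]`, and how high is the barrier of this step?

N8-C9 forms and O6-C9 breaks: one bond made, one bond broken. The step drawn here, read from left to right, is a Mumm rearrangement.

Start with the reactant, an open chain with no ring anywhere. C1 has three partners: N8 through a double bond, O6 through a single bond, and the methylene carbon of a trimethylsilylmethyl group through a single bond. N8 carries one methyl group and no hydrogen. O6 links C1 to C9, and C9 is the carbonyl carbon of an acetyl group: besides O6, it bears a methyl group and a doubly bonded oxygen of its own. As drawn, the methyl group on N8 lies on the same side of the C1-N8 double bond as the trimethylsilylmethyl group, and O6 lies on the opposite side. Neither structure carries a formal charge.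

Beside the two bonds named above, two more change their order: C1-O6 rises to a double bond, and C1-N8 drops to a single bond. The trimethylsilylmethyl group stays whole, with its silicon atom one carbon away from C1. The acetyl group stays whole as well, and what C9 exchanges is one partner, O6 for N8. No hydrogen changes its place.

In the product, N8 is bonded to three carbons: C1, C9 and its methyl carbon. O6 is now a carbonyl oxygen on C1, and N8 stands between two carbonyl groups.

Both barriers are electronic energies in the gas phase, counted from the reactant at its lowest located minimum, on geometries from B3LYP-D3(BJ)/def2-SVP.

The barrier of this step: 17.7 kcal/mol at B3LYP-D3(BJ)/def2-SVP; 18.7 kcal/mol at ωB97M-V/def2-TZVP; the move, +1.0 kcal/mol.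

The class's own record, 39 steps computed alike: a median move of +1.9 kcal/mol, eight of ten from +0.8 kcal/mol to +2.7 kcal/mol: this step lies inside that span.

What to allow for on a next step of this class computed alike: 1.1 kcal/mol around the barrier at B3LYP-D3(BJ)/def2-SVP with the class's median added, as in eight of ten or more of these steps.

This step's own sum, 19.6 kcal/mol, misses its barrier at ωB97M-V/def2-TZVP by 0.9 kcal/mol: within the allowance.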